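`Cl[C:3]1=[CH:6]C[CH:7]=[CH:9]1.C/[N:8]=[CH:2]/C1CC1`

What has to be known before a barrier means anything? Begin with the one position that varies, the group on C2: cyclopropyl, ethyl, 3-furyl and propyl are tried there. The rest of the drawing stays fixed, including the diene `Cl[C:3]1=[CH:6]C[CH:7]=[CH:9]1`, a five-membered ring with chlorine on C3. The imine partner carries a methyl group on N8 in every member. The cyclopropyl member, drawn in full, is `Cl[C:3]1=[CH:6]C[CH:7]=[CH:9]1.C/[N:8]=[CH:2]/C1CC1>>C[N:8]1[C@@H:6]2C[C@@H:7]([CH:9]=[C:3]2Cl)[C@@H:2]1C1CC1`.

What happens to these atoms? C6 and C7 are the two ends of the diene, and C2 and N8 are the two atoms of the imine double bond. Two bonds form in every member: C7-C2 closes and C6-N8 closes, and the reacting atoms make a ring of six atoms at the transition state. C2-N8 drops to a single bond, C3-C6 drops to a single bond, C7-C9 drops to a single bond, and C9-C3 rises to a double bond.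

Where does the varied group sit relative to all this? Directly on C2, itself a reacting atom. The four groups fall into two pairs as drawn: ethyl and propyl are open chains, while cyclopropyl and 3-furyl are rings. The cyclopropyl ring holds three carbons, and the 3-furyl ring holds four carbons and one oxygen. Only in the 3-furyl member does C2 stand next to a ring with double bonds.

Three questions stay open until numbers arrive. Does the group on C2 shift the barrier? Does a ring on C2 behave apart from a chain? Does the group touch both new bonds alike, or one of them alone?

Energies need a convention, and here it is: the level is ωB97M-V/def2-TZVP//B3LYP-D3(BJ)/def2-SVP in the gas phase, the energies are given in electronic energy and a barrier is counted from the separated molecules, unless something else is named. Taken side by side, the barrier in electronic energy above the separated molecules at ωB97M-V/def2-TZVP//B3LYP-D3(BJ)/def2-SVP in the gas phase for the cyclopropyl member, 25.2 kcal/mol, and that for the ethyl member, 24.8 kcal/mol, are about the same. For the remaining pair, the barrier in electronic energy above the separated molecules at ωB97M-V/def2-TZVP//B3LYP-D3(BJ)/def2-SVP in the gas phase for the 3-furyl member, 23.8 kcal/mol, and that for the propyl member, 24.3 kcal/mol, are about the same. The four members span a range of 1.4 kcal/mol between the lowest and the highest value of the barrier in electronic energy above the separated molecules at ωB97M-V/def2-TZVP//B3LYP-D3(BJ)/def2-SVP in the gas phase in the series.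

What else changes from member to member? A sceptic asks about one quantity at a time, and the distance of C6-N8 comes up here. In rising order of the length of C6-N8 at the transition state: the 3-furyl member, 2.00 Å; the cyclopropyl member, 2.05 Å; the ethyl member, 2.12 Å, and the propyl member, 2.12 Å, about the same. And what about C7-C2? The two ring members have C7-C2 at 2.14 Å at the transition state of the cyclopropyl member and C7-C2 at 2.22 Å at the transition state of the 3-furyl member. The two open chains give C7-C2 at 2.11 Å at the transition state of the ethyl member and C7-C2 at 2.11 Å at the transition state of the propyl member.

Distances leave open how much bonding has actually changed, and that question needs a second convention: bond orders are Wiberg bond orders in the IAO basis and charges are IAO charges, at B3LYP-D3(BJ)/def2-SVP. How evenly do the two new bonds change? In rising order of the synchronicity at the transition state: the 3-furyl member, 0.91, and the ethyl member, 0.94, and the propyl member, 0.94, about the same; the cyclopropyl member, 1.00. One member deserves a line of its own. C7-C2 and C6-N8 are about equally far along at the transition state of the cyclopropyl member.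

How far has the pair of bonds come in each member? For the ring pair, the two forming bonds have made 45% of their change in bond order on average at the transition state of the cyclopropyl member, and the two forming bonds have made 44% of their change in bond order on average at the transition state of the 3-furyl member. For the chain pair, the two forming bonds have made 43% of their change in bond order on average at the transition state of the ethyl member, and the two forming bonds have made 43% of their change in bond order on average at the transition state of the propyl member. What remains to ask is where the saddle point stands on the path. The transition state is central in all four members.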